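`C/[CH:8]=[N+:7](/C)[O-:2].C1COC([C:4]#[CH:5])O1`

Look at the two partners as drawn, and start with what sits on the reacting atoms. In the first molecule, C8 carries a methyl group and one hydrogen, and it is double-bonded to N7. N7 carries a second methyl group and the positive charge, and O2, attached to N7, carries the negative charge. In the second molecule, C4 and C5 are the two ends of a carbon-carbon triple bond. C5 bears a hydrogen, and C4 bears a five-membered ring with two oxygens in it. Here is the reaction: `C/[CH:8]=[N+:7](/C)[O-:2].C1COC([C:4]#[CH:5])O1>>C[C@H:8]1[N:7](C)[O:2][C:4](C2OCCO2)=[CH:5]1`.

As drawn, from left to right, this step is a 1,3-dipolar cycloaddition of a nitrone to an alkyne.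

What has to change? Read the product. C8-C5 forms and O2-C4 forms, two new bonds, and a five-membered ring closes through N7, O2, C4, C5 and C8. C8-N7 drops to a single bond. In the product, C4 and C5 are joined by a double bond.

Where do the structures come from? The saddle point and the minima on both sides were optimised at B3LYP-D3(BJ)/def2-SVP in gas phase, and at the saddle point the reacting atoms form a ring of five atoms. Every other level is a single point on those structures. Two questions are open. How high is the barrier at each level? And how far does each value lie from the value at the level of the optimisation?

What follows is electronic energy at B3LYP-D3(BJ)/def2-SVP in the gas phase, with each barrier counted from the complex of the two partners, wherever nothing else is named. Start where the structures were made: the calculation gives a barrier that comes to 17.1 kcal/mol above the complex of the two partners, in electronic energy at B3LYP-D3(BJ)/def2-SVP in the gas phase.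

Now the single points. First in line stands a barrier that comes to 18.6 kcal/mol above the complex of the two partners, in electronic energy at B3LYP/6-31G(d)//B3LYP-D3(BJ)/def2-SVP in the gas phase. The next pair of levels shares a functional. One basis set brings a barrier that comes to 18.6 kcal/mol above the complex of the two partners, in electronic energy at M06-2X/6-311+G(d,p)//B3LYP-D3(BJ)/def2-SVP in the gas phase. The other brings a barrier that comes to 19.2 kcal/mol above the complex of the two partners, in electronic energy at M06-2X/def2-TZVP//B3LYP-D3(BJ)/def2-SVP in the gas phase. Then comes a barrier that comes to 16.5 kcal/mol above the complex of the two partners, in electronic energy at PBE0-D3(BJ)/def2-TZVP//B3LYP-D3(BJ)/def2-SVP in the gas phase. The row closes with a barrier that comes to 20.6 kcal/mol above the complex of the two partners, in electronic energy at ωB97X-D/6-311+G(d,p)//B3LYP-D3(BJ)/def2-SVP in the gas phase.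

And the two ends of the path? The optimised minima show a -41.7 kcal/mol reaction energy between the minima at the two ends of the path, in electronic energy at B3LYP-D3(BJ)/def2-SVP in the gas phase. Taking the levels in the same order, you meet a -42.0 kcal/mol reaction energy between the minima at the two ends of the path, in electronic energy at B3LYP/6-31G(d)//B3LYP-D3(BJ)/def2-SVP in the gas phase. The pair with the shared functional brings a -43.7 kcal/mol reaction energy between the minima at the two ends of the path, in electronic energy at M06-2X/6-311+G(d,p)//B3LYP-D3(BJ)/def2-SVP in the gas phase and a -43.4 kcal/mol reaction energy between the minima at the two ends of the path, in electronic energy at M06-2X/def2-TZVP//B3LYP-D3(BJ)/def2-SVP in the gas phase. Then stand a -46.6 kcal/mol reaction energy between the minima at the two ends of the path, in electronic energy at PBE0-D3(BJ)/def2-TZVP//B3LYP-D3(BJ)/def2-SVP in the gas phase and a -42.8 kcal/mol reaction energy between the minima at the two ends of the path, in electronic energy at ωB97X-D/6-311+G(d,p)//B3LYP-D3(BJ)/def2-SVP in the gas phase.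

Back to the saddle point, and to the second question. How far apart are the barriers? Go through the levels once again, in the same order. Set against B3LYP-D3(BJ)/def2-SVP, B3LYP/6-31G(d)//B3LYP-D3(BJ)/def2-SVP raises the barrier, counted from the complex of the two partners, by 1.5 kcal/mol; both barriers are in electronic energy in the gas phase. Here is the first of the pair. Set against B3LYP-D3(BJ)/def2-SVP, M06-2X/6-311+G(d,p)//B3LYP-D3(BJ)/def2-SVP raises the barrier, counted from the complex of the two partners, by 1.5 kcal/mol; both barriers are in electronic energy in the gas phase. Here is its partner. Set against B3LYP-D3(BJ)/def2-SVP, M06-2X/def2-TZVP//B3LYP-D3(BJ)/def2-SVP raises the barrier, counted from the complex of the two partners, by 2.1 kcal/mol; both barriers are in electronic energy in the gas phase. Two levels remain. Set against B3LYP-D3(BJ)/def2-SVP, PBE0-D3(BJ)/def2-TZVP//B3LYP-D3(BJ)/def2-SVP moves the barrier, counted from the complex of the two partners, by 0.6 kcal/mol: the two values count as about the same; both barriers are in electronic energy in the gas phase. And the final one? Set against B3LYP-D3(BJ)/def2-SVP, ωB97X-D/6-311+G(d,p)//B3LYP-D3(BJ)/def2-SVP raises the barrier, counted from the complex of the two partners, by 3.5 kcal/mol; both barriers are in electronic energy in the gas phase.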